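`N/[CH:3]=[CH:5]\[CH3:2].N[CH:8]=[CH2:9]`

Two bonds have to be made and one has to be broken: H2-C9 forms, C3-C8 forms, and C2-H2 breaks. The two molecules that meet are `N/[CH:3]=[CH:5]\[CH3:2]` and `N[CH:8]=[CH2:9]`, and what comes out is `N[CH:8]([CH3:9])[CH:3](N)[CH:5]=[CH2:2]`.

What happens to the rest of the skeleton? In the drawn structures C2-C5 rises to a double bond, C3-C5 drops to a single bond, and C8-C9 drops to a single bond. The methyl carbon C2 gives up H2 and ends as a methylene end, while C9 takes up H2 and ends as a methyl group. Each of C3 and C8 carries an amino group, so the product has two amino groups on neighbouring carbons.

How are the reacting atoms arranged at the saddle point? C2, C5, C3, C8, C9 and H2 form a ring of six atoms there, closed by the bonds that change.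

How high is the barrier, and how does the number move when the functional and the basis set change? A convention is needed for that: what follows is electronic energy at B3LYP-D3(BJ)/def2-SVP in the gas phase wherever nothing else is named, with each barrier counted from the separated molecules. The saddle point and the minima on both sides were optimised at B3LYP-D3(BJ)/def2-SVP, and every other level is a single point on those geometries. The calculation gives a barrier of 31.4 kcal/mol in electronic energy above the separated molecules at B3LYP-D3(BJ)/def2-SVP in the gas phase.

What does the same functional with the same basis set give once the D3(BJ) term is left off? The calculation gives a barrier of 38.5 kcal/mol in electronic energy above the separated molecules at B3LYP/def2-SVP//B3LYP-D3(BJ)/def2-SVP in the gas phase. Against the geometry's own level, going from B3LYP-D3(BJ)/def2-SVP to B3LYP/def2-SVP//B3LYP-D3(BJ)/def2-SVP, in electronic energy in the gas phase, raises the barrier, counted from the separated molecules, by 7.1 kcal/mol.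

What does the next functional give, now with the other basis set? The calculation gives a barrier of 40.9 kcal/mol in electronic energy above the separated molecules at M06-2X/def2-TZVP//B3LYP-D3(BJ)/def2-SVP in the gas phase. As for the shift, going from B3LYP-D3(BJ)/def2-SVP to M06-2X/def2-TZVP//B3LYP-D3(BJ)/def2-SVP, in electronic energy in the gas phase, raises the barrier, counted from the separated molecules, by 9.4 kcal/mol.

And the remaining functional, with that same basis set? Here the calculation gives a barrier of 42.4 kcal/mol in electronic energy above the separated molecules at ωB97M-V/def2-TZVP//B3LYP-D3(BJ)/def2-SVP in the gas phase. As for the shift, going from B3LYP-D3(BJ)/def2-SVP to ωB97M-V/def2-TZVP//B3LYP-D3(BJ)/def2-SVP, in electronic energy in the gas phase, raises the barrier, counted from the separated molecules, by 11.0 kcal/mol.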